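Notes on the diazo ketone, for later use. Start from the labelled drawing, `C[Si](C)(C)C[C@H:3](C)[C:8](=O)[CH:1]=[N+:4]=[N-:2]`. C8 is the carbonyl carbon, and it has two carbon neighbours. One is C1, the diazo carbon, which holds one hydrogen and the N4-N2 unit. The other is C3, a stereocentre bearing a hydrogen, a methyl group and a trimethylsilylmethyl group, with the silicon one methylene away from C3.

Now the other side of the arrow, `C[C@H:3]([CH:1]=[C:8]=O)C[Si](C)(C)C` and `[N:4]#[N:2]`. Here C3 sits on C1, and C8 holds only C1 and its oxygen. Reading the drawings against each other: C3-C1 is a new bond, C3-C8 breaks, C1-N4 breaks, C8-C1 rises to a double bond, and N4-N2 rises to a triple bond. So C3 migrates from C8 to C1, and the N4-N2 unit departs as dinitrogen. The carbonyl oxygen stays on C8 on both sides.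

The saddle point of this step and the minima on both sides were optimised at B3LYP-D3(BJ)/def2-SVP, and every other level below is a single point on those geometries. What is open: how high does the saddle point stand above the diazo ketone, what separates the two sides in energy, and how far do these numbers differ from level to level?

What follows is electronic energy at B3LYP-D3(BJ)/def2-SVP in the gas phase wherever nothing else is named, with each barrier counted from the reactant at its lowest located minimum. The step carries a barrier in electronic energy above the reactant at its lowest located minimum at B3LYP-D3(BJ)/def2-SVP in the gas phase that comes to 47.0 kcal/mol. Between the diazo ketone and the two products, the calculation finds a -20.8 kcal/mol reaction energy in electronic energy between the separate, relaxed molecules of the two sides at B3LYP-D3(BJ)/def2-SVP in the gas phase.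

Next on the same structures comes M06-2X/def2-TZVP. On those geometries the step carries a barrier in electronic energy above the reactant at its lowest located minimum at M06-2X/def2-TZVP//B3LYP-D3(BJ)/def2-SVP in the gas phase that comes to 42.5 kcal/mol. Note the shift as well: going from B3LYP-D3(BJ)/def2-SVP to M06-2X/def2-TZVP//B3LYP-D3(BJ)/def2-SVP, in electronic energy in the gas phase, lowers the barrier, counted from the reactant at its lowest located minimum, by 4.6 kcal/mol. For the two sides, this single point has a -30.9 kcal/mol reaction energy in electronic energy between the separate, relaxed molecules of the two sides at M06-2X/def2-TZVP//B3LYP-D3(BJ)/def2-SVP in the gas phase.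

One level remains, again on the same geometries. Here the step has a barrier in electronic energy above the reactant at its lowest located minimum at ωB97X-D/6-311+G(d,p)//B3LYP-D3(BJ)/def2-SVP in the gas phase that comes to 43.6 kcal/mol. The shift goes into the notes too: going from B3LYP-D3(BJ)/def2-SVP to ωB97X-D/6-311+G(d,p)//B3LYP-D3(BJ)/def2-SVP, in electronic energy in the gas phase, lowers the barrier, counted from the reactant at its lowest located minimum, by 3.5 kcal/mol. The two sides stand at a -29.1 kcal/mol reaction energy in electronic energy between the separate, relaxed molecules of the two sides at ωB97X-D/6-311+G(d,p)//B3LYP-D3(BJ)/def2-SVP in the gas phase.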